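The question is how high the barrier of the step `C1CC[C@@H]2N(C(=O)c3ccccc3)C[CH2:8][C@@:1]([O:5][C:6](=[O:4])C)([C@H]2C1)c1cccnc1>>[O:5]=[C:6](C)[OH:4].C1C[C@@H]2N(C[CH:8]=[C:1]([C@H]2CC1)c1cccnc1)C(c1ccccc1)=O` stands and where H8 lies between C8 and O4 in the transition state. In kind, the step is a loss of acetic acid from an acetate.

The forecaster saw the structures and the bonds that change, and it saw no number of the calculation. In the reactant C1 carries O5 of the acetate and a pyridine ring, and its ring neighbour C8 carries H8. The same ring holds a nitrogen bearing a benzoyl group. C6 of the acetate bears O4 as its carbonyl oxygen and O5 as its ester oxygen. In the product O4-H8 is a new bond, O5-C1 and C8-H8 are lost, and C1-C8 rises to a double bond. C6-O4 becomes a single bond and C6-O5 turns into a double bond.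

The forecaster reasoned that no outside base or acid would take part in the gas phase. The cost should come mainly from stretching the carbon-oxygen bond and from separating charge. The forecaster pictured a tight transition state like an ion pair, with O4 reaching around to H8 in a cyclic array. The forecaster reasoned that a tertiary C1 carrying the pyridine ring could support substantial positive charge. The forecaster thought that the ring nitrogen would withdraw electron density only moderately. It judged that the barrier should lie beneath that of a plain tertiary acetate. For H8 the forecaster assumed that cationic character would make the hydrogen more acidic. It reasoned that the acetate oxygen would pull hard on H8. H8 was expected to stand roughly central, slightly closer to C8 than to O4.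

Now the calculation. The scale is gas-phase free energy (low modes treated after Grimme, at 298 K and 1 atm), from the path's first minimum. The energies and geometries were obtained with OrbMol v2, a neural network potential. The potential approximates ωB97M-V in def2-TZVPD. A small network taught on like steps at the potential's target DFT level adjusted the electronic energies and left the geometries unchanged.

For the step as a whole the calculation shows a reaction energy of 4.2 kcal/mol from the first minimum to the last, with the products still together as one complex. The climb itself shows an activation barrier of 37.3 kcal/mol. The blind forecast of 35.0 kcal/mol for the barrier came out 2.3 kcal/mol too low. A single starting conformer stands behind the barrier.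

Next, the geometry and the bonding. The bond to the acetate shows an O5-C1 length of 1.46 Å at the reactant end and an O5-C1 distance of 2.17 Å at the saddle. Wiberg bond orders stem from GFN2-xTB. The same carbon-oxygen contact has a bond order of 0.22 for O5-C1 at the saddle point, and the ring bond beside it has a bond order of 1.32 for C1-C8. Within the acetate unit the computed values are a bond order of 1.44 for C6-O4 and a bond order of 1.48 for C6-O5. H8 itself has a bond order of 0.53 for C8-H8 and a bond order of 0.28 for O4-H8.

On the carbon side of H8 the optimised structures give a C8-H8 separation of 1.09 Å at the reactant end of the path and a C8-H8 distance of 1.25 Å at the saddle. The guess of 1.28 Å for C8-H8 turned out 0.03 Å too long. On the oxygen side they give O4-H8 at 0.98 Å at the product end and an O4-H8 distance of 1.40 Å at the saddle. The guess of 1.34 Å for O4-H8 lay 0.06 Å too short. Thermal terms stem from the uncorrected potential.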